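Take the drawings first. You have one nitrone, `C/[N+:9]([O-:2])=[CH:8]/c1cccc(Cl)c1`, with a methyl group on N9 and a chlorophenyl ring on C8. It meets two alkynes. In `CS[C:5]#[C:6]C` a methylthio group sits on C5, and in `C[C:6]#[C:5]C(F)(F)F` a trifluoromethyl group sits there; C6 carries a methyl group in both. Here is the methylthio reaction as drawn: `C/[N+:9]([O-:2])=[CH:8]/c1cccc(Cl)c1.CS[C:5]#[C:6]C>>CS[C:5]1=[C:6](C)[C@@H:8](c2cccc(Cl)c2)[N:9](C)[O:2]1`. Two bonds form, C8-C6 and O2-C5, and a ring of five atoms closes. C8-N9 drops to a single bond, and C5-C6 drops from a triple to a double bond. Where does the change sit? The varied group stands directly on C5, an atom that gains a bond to O2.

What would a blind forecaster say? The forecaster reasoned that this nitrone would react most readily with a partner that has a low-lying empty orbital. It reasoned that the trifluoromethyl group would pull electron density strongly and lower the empty orbital of the alkyne. The forecaster expected the sulfur lone pair to donate into the triple bond and leave that orbital relatively high. The forecaster expected the trifluoromethyl member to have the lower barrier, and it guessed a clear gap between the two.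

For the energies that come next, unless something else is named, barriers are counted from the separated molecules and given in electronic energy, in the gas phase, at ωB97M-V/def2-TZVP//B3LYP-D3(BJ)/def2-SVP. On the order of the two members: the blind forecast that the trifluoromethyl member would have the lower barrier holds: the barrier in electronic energy above the separated molecules at ωB97M-V/def2-TZVP//B3LYP-D3(BJ)/def2-SVP in the gas phase for the methylthio member, 15.5 kcal/mol, is higher than that for the trifluoromethyl member, 13.1 kcal/mol. As to the size of the gap, the blind forecast of 3.0 kcal/mol for the gap by which the trifluoromethyl member would lie below the other, both barriers taken in electronic energy above the separated molecules at ωB97M-V/def2-TZVP//B3LYP-D3(BJ)/def2-SVP in the gas phase, came out 0.6 kcal/mol too large, which counts as a hit. The barrier in electronic energy above the separated molecules at ωB97M-V/def2-TZVP//B3LYP-D3(BJ)/def2-SVP in the gas phase of the methylthio member lies 2.4 kcal/mol above that of the trifluoromethyl member.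

What do the two transition states look like? Bond orders are Wiberg bond orders in the IAO basis and charges are IAO charges, at B3LYP-D3(BJ)/def2-SVP. Begin at the atom that carries the change. Which charge does C5 hold at the saddle point? The charge on C5 at the transition state of the methylthio member, -0.19 e, is more negative than that at the transition state of the trifluoromethyl member, -0.07 e. Now go across the forming bond O2-C5 to its other end: the charge on O2 at the transition state of the methylthio member, -0.45 e, is more negative than that at the transition state of the trifluoromethyl member, -0.40 e. C6 is the alkyne end of the other new bond, C8-C6, and the charge on C6 at the transition state of the trifluoromethyl member, -0.04 e, is more positive than that at the transition state of the methylthio member, -0.08 e. What about C8, and how far have the two forming bonds come? The two members are about the same in the mean share of their change in bond order that the two forming bonds have made and the charge on C8, all at the transition state. How evenly do the two bonds change? The synchronicity at the transition state of the trifluoromethyl member, 0.99, is larger than that at the transition state of the methylthio member, 0.84. And where on the path does the saddle point sit? The transition state is early in both members. Where does the step end? The reaction energy in electronic energy between the separate, relaxed molecules of the two sides at ωB97M-V/def2-TZVP//B3LYP-D3(BJ)/def2-SVP in the gas phase for the trifluoromethyl member, -46.6 kcal/mol, and that for the methylthio member, -46.8 kcal/mol, are about the same.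

Now return to the nitrone oxygen. Does the charge on O2 go along with the barrier in this pair? In this pair the lower barrier in electronic energy above the separated molecules at ωB97M-V/def2-TZVP//B3LYP-D3(BJ)/def2-SVP in the gas phase goes with the less negative charge on O2 at the transition state.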